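`CCC(=O)C[C:9](CC(=O)CC)=[O+:6][O-:4]`

C9 carries two identical arms, each a methylene joined to a ketone carbonyl that ends in an ethyl group, and it is double-bonded to O6. O6 bears the positive formal charge and is joined in turn to O4, which bears the negative one. The reaction as drawn is `CCC(=O)C[C:9](CC(=O)CC)=[O+:6][O-:4]>>CCC(=O)C[C:9]1(CC(=O)CC)[O:6][O:4]1`. The two ketone groups stay as they are in the drawing, and so does the oxygen-oxygen bond. C9-O4 forms as a new bond, and C9-O6 drops to a single bond. The product holds a three-membered ring of one carbon and two oxygens. The step drawn here, read from left to right, is a closure of a carbonyl oxide to a dioxirane.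

How hard should this closure be? The forecaster reasoned that the two arms would slow the closure because they must pinch together as the ring forms. It thought that the ketone groups one carbon away would make C9 a little less welcoming to O4. The forecaster argued that forming an ordinary sigma bond from the open system should release energy, but it assumed that the two arms on the small ring would temper that release.

Now for the numbers. The level is ωB97M-V/def2-TZVP//B3LYP-D3(BJ)/def2-SVP in the gas phase and the energies are given in electronic energy, unless something else is named; a barrier is counted from the reactant at its lowest located minimum. For the climb to the saddle point, the calculation has a 19.9 kcal/mol barrier in electronic energy above the reactant at its lowest located minimum at ωB97M-V/def2-TZVP//B3LYP-D3(BJ)/def2-SVP in the gas phase. The blind forecast of 19.0 kcal/mol for the barrier in electronic energy above the reactant at its lowest located minimum at ωB97M-V/def2-TZVP//B3LYP-D3(BJ)/def2-SVP in the gas phase came out 0.9 kcal/mol too low, which counts as a hit.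

Zero-point energy is the vibrational energy that a molecule keeps even in its lowest state. With that term in the count, the climb comes out as a 19.4 kcal/mol barrier in electronic energy with zero-point energy above the reactant at its lowest located minimum at ωB97M-V/def2-TZVP//B3LYP-D3(BJ)/def2-SVP in the gas phase. Enthalpy brings a 19.0 kcal/mol barrier in enthalpy above the reactant at its lowest located minimum at ωB97M-V/def2-TZVP//B3LYP-D3(BJ)/def2-SVP in the gas phase. Passing to free energy, the calculation reaches a 20.4 kcal/mol barrier in free energy (harmonic, 1 atm) above the reactant at its lowest located minimum at ωB97M-V/def2-TZVP//B3LYP-D3(BJ)/def2-SVP in the gas phase. A change of standard state brings a 20.4 kcal/mol barrier in free energy (harmonic, 1 M) above the reactant at its lowest located minimum at ωB97M-V/def2-TZVP//B3LYP-D3(BJ)/def2-SVP in the gas phase. A separate treatment of the low modes yields a 20.0 kcal/mol barrier in free energy (low modes after Grimme, 1 atm) above the reactant at its lowest located minimum at ωB97M-V/def2-TZVP//B3LYP-D3(BJ)/def2-SVP in the gas phase. Both changes at once yield a 20.0 kcal/mol barrier in free energy (low modes after Grimme, 1 M) above the reactant at its lowest located minimum at ωB97M-V/def2-TZVP//B3LYP-D3(BJ)/def2-SVP in the gas phase.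

The starting point of the count can move as well. The path itself offers an 18.4 kcal/mol barrier in electronic energy above the minimum at the reactant end of the path at ωB97M-V/def2-TZVP//B3LYP-D3(BJ)/def2-SVP in the gas phase.

Where does the closure lead? The path shows a reaction energy in electronic energy between the minima at the two ends of the path at ωB97M-V/def2-TZVP//B3LYP-D3(BJ)/def2-SVP in the gas phase that comes to -24.3 kcal/mol. The closure also shows a reaction energy in electronic energy between the minima at the two ends of the path at B3LYP-D3(BJ)/def2-SVP in the gas phase that comes to -18.3 kcal/mol. The two sides show a reaction energy in electronic energy between the separate, relaxed molecules of the two sides at ωB97M-V/def2-TZVP//B3LYP-D3(BJ)/def2-SVP in the gas phase that comes to -24.9 kcal/mol. The blind forecast of -21.0 kcal/mol for the reaction energy in electronic energy between the separate, relaxed molecules of the two sides at ωB97M-V/def2-TZVP//B3LYP-D3(BJ)/def2-SVP in the gas phase came out 3.9 kcal/mol too high.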